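The ring to watch is the ring of five reacting atoms at the saddle point, and the drawn reaction says which atoms those are: `O=S(=O)(c1ccccc1)[N:1]=[N+:4]=[N-:5].C[C:9]#[CH:7]>>C[c:9]1[n:5][n:4][n:1](S(=O)(=O)c2ccccc2)[cH:7]1`. N1, N4 and N5 are the three nitrogens of the azide chain in `[N-:5]=[N+:4]=[N:1]S(=O)(=O)c1ccccc1`, with the phenylsulfonyl group on N1. C7 and C9 are the two alkyne carbons of `[CH:7]#[C:9]C`; C7 carries the hydrogen and C9 the methyl group. The step drawn here, read from left to right, is a 1,3-dipolar cycloaddition of an azide to an alkyne. Two bonds form, N1-C7 and N5-C9, and `C[c:9]1[cH:7][n:1](S(=O)(=O)c2ccccc2)[n:4][n:5]1` keeps the methyl group on C9 and the phenylsulfonyl group on N1.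

What has to be known before any energy can be trusted as a number for this step? To begin with, where the structures come from. The saddle point and the minima on both sides were optimised at B3LYP-D3(BJ)/def2-SVP, in the gas phase, and every other level named below is a single point on those geometries. Here the level is B3LYP-D3(BJ)/def2-SVP in the gas phase, energies are told in electronic energy and a barrier is measured from the separated molecules, save where something else is named.

Two questions are open. How high is the barrier at each level? And how far does the number differ from one level to the next? A sceptic asks for the differences before accepting any value.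

Take the basis set alone, with the functional kept. With B3LYP-D3(BJ)/def2-SVP as the reference, B3LYP-D3(BJ)/def2-TZVP//B3LYP-D3(BJ)/def2-SVP gives a barrier, counted from the separated molecules, that is 3.4 kcal/mol higher, in electronic energy in the gas phase. What of a second functional on the basis set of the reference? With B3LYP-D3(BJ)/def2-SVP as the reference, PBE0-D3(BJ)/def2-SVP//B3LYP-D3(BJ)/def2-SVP moves the barrier, counted from the separated molecules, by no more than 0.2 kcal/mol, in electronic energy in the gas phase: the two values count as about the same. Now comes a level that departs from the reference in both functional and basis set. With B3LYP-D3(BJ)/def2-SVP as the reference, M06-2X/6-311+G(d,p)//B3LYP-D3(BJ)/def2-SVP gives a barrier, counted from the separated molecules, that is 4.8 kcal/mol higher, in electronic energy in the gas phase. One level remains, and it also departs in both. With B3LYP-D3(BJ)/def2-SVP as the reference, ωB97X-D/def2-TZVP//B3LYP-D3(BJ)/def2-SVP gives a barrier, counted from the separated molecules, that is 7.9 kcal/mol higher, in electronic energy in the gas phase.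

Those are differences, and the values themselves still have to be asked for, in the same order. The calculation puts the step at a barrier of 14.7 kcal/mol at B3LYP-D3(BJ)/def2-SVP in the gas phase, in electronic energy, above the separated molecules. With the basis set changed there stands a barrier of 18.1 kcal/mol at B3LYP-D3(BJ)/def2-TZVP//B3LYP-D3(BJ)/def2-SVP in the gas phase, in electronic energy, above the separated molecules. The second functional gives a barrier of 14.9 kcal/mol at PBE0-D3(BJ)/def2-SVP//B3LYP-D3(BJ)/def2-SVP in the gas phase, in electronic energy, above the separated molecules. The next single point has a barrier of 19.5 kcal/mol at M06-2X/6-311+G(d,p)//B3LYP-D3(BJ)/def2-SVP in the gas phase, in electronic energy, above the separated molecules. The remaining one brings a barrier of 22.6 kcal/mol at ωB97X-D/def2-TZVP//B3LYP-D3(BJ)/def2-SVP in the gas phase, in electronic energy, above the separated molecules.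

One more question is left: how do the two sides of the drawn equation compare, level by level? The step carries a reaction energy of -66.9 kcal/mol at B3LYP-D3(BJ)/def2-SVP in the gas phase, in electronic energy, between the separate, relaxed molecules of the two sides. With the basis set changed, the computed value is a reaction energy of -58.3 kcal/mol at B3LYP-D3(BJ)/def2-TZVP//B3LYP-D3(BJ)/def2-SVP in the gas phase, in electronic energy, between the separate, relaxed molecules of the two sides. The second functional gives a reaction energy of -75.9 kcal/mol at PBE0-D3(BJ)/def2-SVP//B3LYP-D3(BJ)/def2-SVP in the gas phase, in electronic energy, between the separate, relaxed molecules of the two sides. Next comes a reaction energy of -65.6 kcal/mol at M06-2X/6-311+G(d,p)//B3LYP-D3(BJ)/def2-SVP in the gas phase, in electronic energy, between the separate, relaxed molecules of the two sides. The remaining single point has a reaction energy of -64.6 kcal/mol at ωB97X-D/def2-TZVP//B3LYP-D3(BJ)/def2-SVP in the gas phase, in electronic energy, between the separate, relaxed molecules of the two sides.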